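A ring of six reacting atoms at the saddle point carries every bond change of the step `C[CH:6]=[O:9].C[CH:7](C)[C:1](=O)[NH2:2]>>C[CH:6]([OH:9])[CH:7](C)C.O=[C:1]=[NH:2]`. The class of this step gathers steps that start from two molecules, drawn from a public data set and recomputed at one level, in each of which, as here, a carbon-carbon bond forms, a hydrogen-oxygen bond forms, a carbon-carbon bond breaks, a hydrogen-nitrogen bond breaks, a carbon-nitrogen single bond becomes a double bond and a carbon-oxygen double bond becomes a single bond. Of a structure only the changing bonds, and which of them have an atom in common, decide on membership; 10 non-hydrogen atoms is the largest member's size. One molecule is acetaldehyde, `C[CH:6]=[O:9]`: C6 bears a methyl group and a hydrogen and is doubly bonded to O9. The other is isobutyramide, `C[CH:7](C)[C:1]([NH2:2])=O`: C7 is the central carbon of an isopropyl group, with two methyl groups and a hydrogen on it, and it is joined to the amide carbon C1. C1 carries the carbonyl oxygen as well as the nitrogen N2, and N2 bears two hydrogens, one of them H2. At C7, C7-C1 breaks and C6-C7 forms. At the nitrogen, N2-H2 breaks, and on the aldehyde oxygen O9-H2 forms. C6-O9 drops to a single bond, and N2-C1 rises to a double bond. In the secondary alcohol `C[CH:7](C)[CH:6](C)[OH:9]`, C6 now bears the hydroxyl group and the isopropyl group. The second product, isocyanic acid `[NH:2]=[C:1]=O`, has C1 doubly bonded to both N2 and its oxygen, and N2 now bears one hydrogen. In this class two molecules meet at the saddle point; its barriers here are measured from the separated molecules, at B3LYP-D3(BJ)/def2-SVP, on that level's own geometries and harmonic frequencies, each gas ideal at 1 atm, 298.15 K. Zero-point energy, thermal enthalpy and entropy all change on the way up; the first two changes, and minus the temperature times the third, make the electronic barrier a free energy of activation. This step has an electronic barrier of 68.0 kcal/mol; in free energy it stands at 80.4 kcal/mol: a correction of +12.4 kcal/mol. By itself the entropy term is +14.9 kcal/mol: two molecules that moved freely are one unit at the saddle point, and that motion is now vibration. 92 of this class's steps give a median correction of +11.3 kcal/mol; their middle four fifths span +9.6 kcal/mol to +12.6 kcal/mol; the step told here lies inside that range. For a further step of the class: its electronic barrier plus 11.3 kcal/mol, margin 1.7 kcal/mol: enough in at least four of five counted steps. Applied here the rule yields 79.3 kcal/mol, the calculation 80.4 kcal/mol; that leaves 1.1 kcal/mol, which is inside the margin. On the same geometries the more reliable ωB97M-V/def2-TZVP gives this step an electronic barrier of 76.0 kcal/mol.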